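Student: Which bonds change in this step, and what does its reaction energy come to?

Tutor: Start with the groups on the reacting atoms in the drawing, `O=[c:5]1[o:4][c:8](-c2ccc(-c3ccccn3)s2)[n:7][s:6]1>>O=[C:5]=[O:4].c1ccc(-c2ccc([C:8]#[N+:7][S-:6])s2)nc1`. As drawn, from left to right, this step is a loss of carbon dioxide from a 1,3,4-oxathiazol-2-one to a nitrile sulfide. On the left stands one molecule, `O=[c:5]1[o:4][c:8](-c2ccc(-c3ccccn3)s2)[n:7][s:6]1`, built on a five-membered ring that runs C5, O4, C8, N7, S6. C5 carries a carbonyl oxygen outside the ring. C8 carries a thiophene ring, attached through a carbon next to the thiophene sulfur; the other carbon next to that sulfur bears a pyridine ring, attached through the carbon beside the pyridine nitrogen. On the right stand two molecules. One is carbon dioxide, `O=[C:5]=[O:4]`, made up of C5, O4 and the carbonyl oxygen from the left side. The other is the nitrile sulfide `[S-:6][N+:7]#[C:8]c1ccc(-c2ccccn2)s1`, which holds the chain C8, N7, S6 with the thiophene ring on C8. Its drawing has a formal positive charge on N7 and a formal negative charge on S6, and the two charges cancel over the molecule. Two bonds break: C8-O4 and S6-C5. These two cuts divide the ring into a piece of two atoms, C5 and O4, and a piece of three atoms, C8, N7 and S6. S6 then stands bonded to N7 alone. No bond forms between atoms that were apart on the left. C5-O4 rises to a double bond, and C8-N7 is drawn as a triple bond on the right.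

Both reaction energies are differences between the separate, relaxed molecules of the two sides, product side less reactant side; the level is B3LYP-D3(BJ)/def2-SVP in the gas phase, for geometries and harmonic frequencies too; throughout this class one molecule becomes two; each species counts as an ideal gas at 1 atm, 298.15 K. In electronic energy the reaction energy is 12.4 kcal/mol, in free energy -1.5 kcal/mol: this step's correction comes to -13.9 kcal/mol. The entropy term alone comes to -12.6 kcal/mol: two molecules move and turn freely where one did, and what was vibration is now free motion; the remaining -1.3 kcal/mol of the correction comes from zero-point energy and thermal enthalpy. Taking every class together, over 8,144 computed steps in which one molecule becomes two, none larger than 24 non-hydrogen atoms, the median of the corrections is -15.1 kcal/mol and four in five fall between -17.1 kcal/mol and -13.3 kcal/mol; for a step whose class is not counted, that gives: electronic reaction energy less 15.1 kcal/mol, margin 2.0 kcal/mol. That margin comes from the steps counted, most of which lose a small molecule, and does not hold for every class: many steps that split a molecule take off about 18 kcal/mol. Counting this class alone, 261 steps give a median correction of -14.0 kcal/mol, four in five between -14.4 kcal/mol and -13.8 kcal/mol; the step told here stands inside that range. With the class known, take 14.0 kcal/mol off a further step's electronic reaction energy to get the one in free energy, with a margin of 0.4 kcal/mol (how far that range reaches from its median); both margins are on the correction between the two kinds of energy, neither on the level's own error. On this step the coarser rule gives -2.7 kcal/mol against -1.5 kcal/mol computed: 1.2 kcal/mol apart, inside the coarser rule's margin of 2.0 kcal/mol. By the class's median, 12.4 kcal/mol less 14.0 kcal/mol, the estimate for this step is -1.6 kcal/mol: a gap of 0.1 kcal/mol to the computed -1.5 kcal/mol, inside the class's margin of 0.4 kcal/mol; on this step the class's rule is the closer of the two. On the same geometries ωB97M-V/def2-TZVP, the better guide to the direction here, gives this step an electronic reaction energy of +21.2 kcal/mol. In free energy that makes +7.3 kcal/mol, which is uphill, not downhill.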